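Which bonds change in this step, what does its transition state look like, and how high is its barrier?

The reaction as drawn is `c1(cccc2c1cccc2)/C=C/C(=O)c1c(cc([c:1]c1OC[CH:4]=[CH2:2])OC=C(C)C)OCC=C(C)C>>C(Oc1cc(OC=C(C)C)[c:1]2[CH2:2][CH:4]COc2c1C(/C=C/c1c2c(cccc2)ccc1)=O)C=C(C)C`. C1 is a carbon of the benzene ring that carries an unpaired electron and no hydrogen. Each of its two ring neighbours bears an oxygen: one holds the allyl group, the other a dimethylvinyl group. The ring carbon next to the allyl ether bears the carbonyl group of the side chain. Within the allyl group, the oxygen is bonded to a methylene, then to C4, and C4 is double-bonded to the terminal methylene C2.

The step is an attack of an aryl radical on an allyl group that closes a six-membered ring.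

C2-C1 forms, and it closes a ring of C1, its neighbouring ring carbon, the ether oxygen, the methylene, C4 and C2. C2-C4 becomes a single bond, and in the product the unpaired electron sits on C4. Two questions are open. How long is the new bond at the transition state, and how far has the allyl double bond stretched there?

The allyl double bond measures C2-C4 at 1.32 Å at the reactant end of the path and C2-C4 at 1.34 Å at the saddle point. The new bond appears as C2-C1 at 2.36 Å at the saddle point. The product side has C2-C1 at 1.51 Å in the path's last minimum and C2-C4 at 1.48 Å at the path's end.

How high does the barrier lie, and what is the energy balance of the step? The scale is gas-phase free energy (298 K and 1 atm, Grimme's treatment of low modes), from the starting minimum. Both energies and geometries stem from OrbMol v2 (a neural network potential). The ring closure faces a 6.3 kcal/mol barrier. For the step as a whole the calculation shows a reaction energy of -40.5 kcal/mol, from start to end of the path. The barrier rests on one initial conformer. The potential was built to copy ωB97M-V with def2-TZVPD.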